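Question: for the rearrangement `[H]/N=[C:8](\[O:6]C)[C:1](N(C)C)=[CH2:7]>>[H]/N=[C:8]1\[CH2:7][C:1]1(N(C)C)[O:6]C`, say from the structures which bonds change, then follow the path and state where the transition state lies, in what sequence the bonds change and how high the barrier is.

Start with the groups on the reacting atoms. In the reactant `[H]/N=[C:8](\[O:6]C)[C:1](N(C)C)=[CH2:7]`, C8 carries the methoxy oxygen O6, is doubly bonded to a nitrogen that bears a hydrogen, and is joined to C1. C1 carries a dimethylamino group and is doubly bonded to the terminal methylene C7. In the product `[H]/N=[C:8]1\[CH2:7][C:1]1(N(C)C)[O:6]C` the methoxy group sits on C1 beside the dimethylamino group, and C8, C7 and C1 make up a ring of three carbons, with the double bond to nitrogen still on C8. The bookkeeping is short. C8-C7 forms. C1-O6 forms. C8-O6 breaks. C1-C7 drops to a single bond. The reacting atoms C8, O6, C1 and C7 form a ring of four at the transition state.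

What would one anticipate without a calculation? The forecaster reasoned that the open chain is delocalised over its two double bonds and that this would be given up when C7 bonds to C8. It reasoned further that the small ring with both heteroatom groups on one carbon should be a costly product, so the step should run against the energy and the transition state should come late. On the sequence, the forecaster argued that the oxygen would have to leave C8 before it could settle on C1, and it expected the nitrogen on C8 and the dimethylamino group on C1 to assist that departure. The forecaster pictured breaking followed by trailing bond formation through one saddle point, which it thought should give the path two stages. The forecaster expected the lost delocalisation and the small ring to set the size of the barrier.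

Now the path itself. Two conventions are needed: bond orders are Wiberg bond orders in the IAO basis, and the level is B3LYP-D3(BJ)/def2-SVP in the gas phase and the energies are given in electronic energy, unless something else is named; a barrier is counted from the minimum at the reactant end of the path.

The place to look is the top of the profile, with attention to the ring-closing bond and to the two bonds of O6: at 50% of the stretch of the path in which the bonds change the electronic energy at B3LYP-D3(BJ)/def2-SVP in the gas phase is 79.4 kcal/mol above the minimum at the reactant end of the path, with C8-C7 at 1.58 Å (bond order 0.83), C1-O6 at 2.17 Å (0.18), C8-O6 at 1.69 Å (0.50). On the location of the saddle point: the blind forecast that the transition state would be late does not hold: judged by how far the bond changes have come, the transition state is central.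

What remains to inspect is the end of the stretch, where O6 has to be found on C1 and the three-membered ring has to be closed: at 100% of the stretch of the path in which the bonds change the electronic energy at B3LYP-D3(BJ)/def2-SVP in the gas phase is 44.1 kcal/mol above the minimum at the reactant end of the path, with C8-C7 at 1.49 Å (bond order 0.97), C1-O6 at 1.52 Å (0.82), C8-O6 at 2.20 Å (0.06).

As for the sequence of the two carbon-oxygen bonds, the blind forecast that C8-O6 would change before C1-O6 along the path holds: along the path C8-O6 changes before C1-O6. The ring closure can be placed against them as well: along the path C8-C7 changes before C8-O6. The blind forecast that the path would run in two stages does not hold: the path has a single stage.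

The height of the climb comes next. The path's own top corresponds to a barrier of 79.4 kcal/mol in electronic energy above the minimum at the reactant end of the path at B3LYP-D3(BJ)/def2-SVP in the gas phase. A single-point energy on the same geometries yields a barrier of 79.8 kcal/mol in electronic energy above the minimum at the reactant end of the path at ωB97M-V/def2-TZVP//B3LYP-D3(BJ)/def2-SVP in the gas phase. Concerning the height, the blind forecast of 48.0 kcal/mol for the barrier in electronic energy above the minimum at the reactant end of the path at B3LYP-D3(BJ)/def2-SVP in the gas phase came out 31.4 kcal/mol too low.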